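Which bonds have to be made and which have to be broken, label by label, when you read this reaction from left to right? Here it is: `CC(=O)N(C)[c:3]1nc[cH:1][n:8][n:4]1.c1coc([C:2]#[CH:6])n1>>CC(=O)N(C)[c:3]1nc[cH:1][c:2](-c2ncco2)[cH:6]1.[N:8]#[N:4]`. As drawn, from left to right, this step is a Diels-Alder reaction of a triazine or pyridazine with an alkyne in which dinitrogen leaves in the same kinetic step. From the saddle point the path followed at this level leads down to the aromatic ring and dinitrogen and passes the bicyclic adduct's geometry without stopping at a minimum. Now for the labels: two bonds form, C3-C6 and C1-C2, and two break, C3-N4 and N8-C1. What are you looking at on the left? One molecule, `CC(=O)N(C)[c:3]1nc[cH:1][n:8][n:4]1`, is a triazine: a ring of six atoms, three carbons and three nitrogens, with N4 and N8 bonded to each other. C3 is the other ring neighbour of N4, and it carries an amide nitrogen bearing a methyl group and an acetyl group. C1 is the other ring neighbour of N8, and it carries a hydrogen. The partner, `[CH:6]#[C:2]c1ncco1`, is an alkyne, with the triple bond between C2 and C6. C6 carries a hydrogen. C2 carries an oxazole ring, attached through the ring carbon that stands between its oxygen and its nitrogen. And on the right? One product, `CC(=O)N(C)[c:3]1[cH:6][c:2](-c2ncco2)[cH:1]cn1`, is a pyridine, a ring of six atoms with one nitrogen. Its ring runs C3, C6, C2, C1, and a carbon and a nitrogen without labels link C1 back to C3. C6, with its hydrogen, stands between C2, which bears the oxazole ring, and C3, which bears the amide nitrogen. The other product, `[N:8]#[N:4]`, is dinitrogen, built from N4 and N8 and held by a triple bond. Both levels are run on one set of geometries, from B3LYP-D3(BJ)/def2-SVP; by reaction energy is meant the difference between the separate, relaxed molecules of the two sides; all energies are electronic energies in the gas phase. At M06-2X/def2-TZVP this step's reaction energy is -103.9 kcal/mol; at ωB97M-V/def2-TZVP it is -105.0 kcal/mol: a shift of -1.1 kcal/mol. For this class (156 counted steps), the shift has a median of -1.3 kcal/mol, eight of ten from -2.0 kcal/mol to -0.8 kcal/mol; this step, one of those counted, lies inside that span. Given a further step of the class, the class's rule gives that step's reaction energy at ωB97M-V/def2-TZVP as the one at M06-2X/def2-TZVP less 1.3 kcal/mol, usually to within 0.7 kcal/mol, as far as that span reaches from the median; it is the shift's spread that the margin measures: how near either level comes to the true value is another matter. This step by the rule: -103.9 kcal/mol less 1.3 kcal/mol comes to -105.2 kcal/mol; the calculation at ωB97M-V/def2-TZVP has -105.0 kcal/mol; the difference, 0.2 kcal/mol, is inside the margin.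

How often such an estimate holds was counted on some computed cases of the class; for further cases it may hold less often.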